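`COC(=O)[N-:4][N+:8](C)=[CH2:5].OC[C:3]#[CH:2]>>COC(=O)[N:4]1[N:8](C)[CH2:5][C:3](CO)=[CH:2]1`

`COC(=O)[N-:4][N+:8](C)=[CH2:5].FC(F)(F)[C:3]#[CH:2]>>COC(=O)[N:4]1[N:8](C)[CH2:5][C:3](C(F)(F)F)=[CH:2]1`

The pair shown is made of two reactions of a single class: each time, from left to right as drawn, a 1,3-dipolar cycloaddition of an azomethine imine to an alkyne.

The hydroxymethyl member carries a hydroxymethyl group on C3 where the trifluoromethyl member carries a trifluoromethyl group; that is the single change between the two reactions. On the left-hand side of each stands the same azomethine imine, with N8 formally positive, bearing a methyl group and double-bonded to the methylene carbon C5, and N4 formally negative, bearing the ester group. Beside it stands a terminal alkyne, C3 triple-bonded to C2, with C2 bearing hydrogen. On the right-hand side of each stands one molecule, whose five-membered ring holds two nitrogens and three carbons. The ring atoms, in sequence, are N4, N8, C5, C3 and C2, and the formal charges are gone. Two bonds are new: C5-C3 and N4-C2. No bond between labelled atoms is gone altogether. C5-N8 drops to a single bond, and C3-C2, triple on the left-hand side, is double on the right-hand side. The changed group sits directly on C3, an atom whose bonds change, on both sides: on an alkyne carbon on the left-hand side, and on the ring carbon between C5 and C2 on the right-hand side.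

Lower means more negative or less positive, and a lower member is named only where the two differ by more than 1.0 kcal/mol; what is compared throughout is the reaction energy at B3LYP-D3(BJ)/def2-SVP in the gas phase; reactants and products keep the structures optimised at B3LYP-D3(BJ)/def2-SVP, where their harmonic frequencies are computed as well; right-hand side less left-hand side, taken between the separate, relaxed molecules of the two sides: that is either member's reaction energy; in the free energies the temperature is 298.15 K and each molecule is an ideal gas at 1 atm; where two molecules become one, the free motion of two is traded for vibration in one, and the entropy so lost puts the reaction energy in free energy above the electronic one.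

The reaction energies in electronic energy are -70.7 kcal/mol (the hydroxymethyl member) and -77.0 kcal/mol (the trifluoromethyl member); the trifluoromethyl member's reaction energy is the lower of the two, by 6.3 kcal/mol.

In free energy the reaction energy of the hydroxymethyl member is -52.9 kcal/mol and that of the trifluoromethyl member -59.8 kcal/mol: the trifluoromethyl member is lower in reaction energy by 6.9 kcal/mol.

The difference, the trifluoromethyl member's reaction energy less the hydroxymethyl member's, is what a formal exchange would cost or give: the trifluoromethyl member's reaction forwards together with the hydroxymethyl member's backwards.

The step from electronic energy to free energy changes the reaction energy of the hydroxymethyl member by +17.8 kcal/mol and that of the trifluoromethyl member by +17.2 kcal/mol; with its sign, the difference is -6.3 kcal/mol before and -6.9 kcal/mol after the change, 0.6 kcal/mol apart.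

The count for this class covers 263 pairs built from 257 reactions: signs aside, the median is 18.0 kcal/mol for a reaction energy's shift and 0.5 kcal/mol for a difference's change, and 1.0 kcal/mol bounds the change in eight pairs out of ten; 197 pairs can be ranked in electronic energy, and in free energy the ranking is unchanged in 194, reversed in none and lost, as too close, in 3; this pair was itself counted for the class.

If a pair is a new one of this class, take the difference in free energy to be its value in electronic energy: within 1.0 kcal/mol of that value eight times out of ten; the ranking is kept in 194 of 197 ranked pairs; single reaction energies are shifted at least twice as much, 18.0 kcal/mol against 0.5 kcal/mol in the median; the 1.0 kcal/mol reflects how the differences scatter, not how accurate the harmonic treatment is.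

The rule, applied to this pair, misses by 0.6 kcal/mol, within the 1.0 kcal/mol allowed; and the trifluoromethyl member keeps the lower reaction energy from electronic energy to free energy.

How often such an estimate holds was counted on some computed cases of the class; for further cases it may hold less often.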